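Two bonds are at stake in `C[C:6](=[O:5])/[CH:3]=[C:1](/c1ccncc1)[CH3:9]>>C/[C:6]([OH:5])=[CH:3]/[C:1](c1ccncc1)=[CH2:9]`: H9-O5 has to be made and H9-C9 has to be broken. The step drawn here, read from left to right, is a [1,5] sigmatropic shift of hydrogen from a methyl group, cis to the carbonyl group, to the oxygen of an enone or enal, giving a dienol. The reactant `C[C:6](=[O:5])/[CH:3]=[C:1](\[CH3:9])c1ccncc1` is an enone whose carbonyl carbon C6 carries O5, a methyl group and the vinylic carbon C3, a CH that is double-bonded to C1. C1 bears two substituents: the methyl group C9, which holds H9, and a pyridine ring bonded through the carbon opposite its ring nitrogen. Along the chain from O5 to C9, C6-O5 drops to a single bond, C3-C6 rises to a double bond, C1-C3 drops to a single bond and C9-C1 rises to a double bond. In the dienol `[CH2:9]=[C:1](/[CH:3]=[C:6](/C)[OH:5])c1ccncc1`, C6 bears the new hydroxyl group beside its methyl group, C1 bears a methylene end beside the pyridine ring, and O5 stands cis to C1 across C3-C6. Barriers from the reactant at its lowest located minimum, in electronic energy, in the gas phase, on geometries optimised at B3LYP-D3(BJ)/def2-SVP. -0.3 kcal/mol: by so much this step's barrier moves from B3LYP/def2-SVP, 26.9 kcal/mol, to B3LYP-D3(BJ)/def2-SVP, 26.6 kcal/mol. Computed alike, 225 steps of its class show a median move of -0.3 kcal/mol; between -0.6 kcal/mol and +0.2 kcal/mol fall eight of ten moves: this step lies inside that span. The class's median move, -0.3 kcal/mol, is slight, and the allowance is what counts; take what B3LYP/def2-SVP gives for the barrier of a next step computed alike, add the class's median, and the result estimates the B3LYP-D3(BJ)/def2-SVP barrier within an allowance of 0.5 kcal/mol: no fewer than eight of ten counted steps lay within the allowance. With nothing added this step's barriers at B3LYP/def2-SVP and at B3LYP-D3(BJ)/def2-SVP lie 0.3 kcal/mol apart; after the median is added the sum, 26.6 kcal/mol, stands 0.0 kcal/mol away, within the allowance. This step is itself among the 225 steps counted.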